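`C[C:8]#[CH:6].FC(F)[S:1][OH:4]>>C/[CH:8]=[CH:6]/[S@@:1](C(F)F)=[O:4]`

`C[C:8]#[CH:6].C1CC1[S:1][OH:4]>>C/[CH:8]=[CH:6]/[S@:1](C1CC1)=[O:4]`

Read from left to right, both reactions drawn here are of one class: each is a syn addition of a sulfenic acid to an alkyne over five centres, giving the vinyl sulfoxide.

The single change between the two structures is the group on S1: the difluoromethyl member carries a difluoromethyl group there, and the cyclopropyl member carries a cyclopropyl group, a three-membered carbon ring joined to S1 through one ring carbon. One partner is propyne, a three-carbon alkyne with a methyl group on C8 and a hydrogen on the terminal C6. The other is a sulfenic acid, in which S1 bears O4 and O4 bears H4. In both members C8-H4 forms, C6-S1 forms and O4-H4 breaks. C8-C6, a triple bond in the alkyne, is a double bond in the product, and S1-O4 goes from a single to a double bond. The changed group sits directly on S1, an atom that gains a bond to C6. Each product is a vinyl sulfoxide: S1 carries O4, the changed group and C6, and C6 is double-bonded to C8, which holds the methyl group and the former H4.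

Which barrier is the lower is said only for gaps over 1.0 kcal/mol; all barriers here are electronic energies from one level, B3LYP-D3(BJ)/def2-SVP; the energies in both media rest on the geometries optimised in the gas phase; the two barriers have the same kind of zero: the separated molecules.

In the gas phase one finds a barrier of 13.0 kcal/mol for the difluoromethyl member and of 11.8 kcal/mol for the cyclopropyl member: the two lie 1.2 kcal/mol apart, and the cyclopropyl member has the lower barrier.

In a conductor-like polarizable continuum model of toluene the barrier is 14.9 kcal/mol for the difluoromethyl member and 13.9 kcal/mol for the cyclopropyl member; at 1.0 kcal/mol apart the two are too close to call.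

From the gas phase to the conductor-like model of toluene the difluoromethyl member's barrier moves by +1.9 kcal/mol and the cyclopropyl member's by +2.1 kcal/mol; with its sign, as the cyclopropyl member's barrier less the difluoromethyl member's, the gap reads -1.2 kcal/mol and then -1.0 kcal/mol: a move of 0.2 kcal/mol.

Over 274 counted pairs, made of 197 reactions of this class, a gap moves by 0.2 kcal/mol in the median where a barrier moves by 1.8 kcal/mol (sizes alone), and by 0.4 kcal/mol or less in eight pairs of ten; where the gap is called in the gas phase, in 119 pairs, the order holds in the conductor-like model of toluene in 111, turns in none and is too close to call in 8; the count takes in this pair too.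

Should a further pair of this class come up, the gap in the gas phase carries over to the conductor-like model of toluene as it is, within 0.4 kcal/mol in eight cases of ten; the barriers themselves move at least twice as far: 1.8 kcal/mol in the median against 0.2 kcal/mol; how true the continuum model is lies outside these numbers.

This pair's own move of the gap, 0.2 kcal/mol, lies within the 0.4 kcal/mol that covers eight cases of ten; the order of the two is called in the gas phase and too close to call in the conductor-like model of toluene.

How often such an estimate holds was counted on some computed cases of the class; for further cases it may hold less often.

With the geometries unchanged, a better level, ωB97M-V/def2-TZVP, gives gas-phase barriers of 18.8 kcal/mol for the difluoromethyl member and 19.0 kcal/mol for the cyclopropyl member. By those values the two barriers are too close to rank.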